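I look at the drawing: `C(N1CCOCC1)([C@@H](N1CC[C@H](NS(=O)(c2sc(-c3s[c:9](nn3)[Cl:4])cc2)=O)C1=O)C)=O.C[NH:5]C>>O1CCN(CC1)C([C@@H](N1C(=O)[C@@H](NS(=O)(=O)c2ccc(s2)-c2s[c:9]([NH+:5](C)C)nn2)CC1)C)=O.[Cl-:4]`. C9 bears Cl4. C9 also sits in a ring, between a nitrogen and a sulfur. That ring has five members: two carbons, two nitrogens, one sulfur. Its other carbon carries a second sulfur ring, and a sulfonamide stands on that one. N5 in the dimethylamine bears two methyl groups and one hydrogen. On the right, N5 is bonded to C9, keeps that hydrogen and carries a positive charge. Cl4 stands alone as an anion. So C9-N5 forms and C9-Cl4 breaks. The change drawn is an attack by a neutral amine on a heteroaryl carbon that bears chlorine.

Now my questions. What is the barrier? What happens to it when I change the kind of energy? What happens when I change the zero?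

One convention covers every energy below: values are gas-phase electronic energy, measured from the isolated molecules, except where stated. The source of both energies and geometries is OrbMol v2, a neural network potential.

I begin with the bare electronic energy. The calculation shows a 19.8 kcal/mol barrier, in electronic energy, above the separated molecules. The path began from a single initial conformer.

Next I move to free energy. Low modes after Grimme need one line: each vibration's entropy lies between that of a harmonic oscillator and that of a free rotor, the softer the vibration, the closer to the rotor, while zero-point energy and enthalpy stay harmonic. The barrier measured from the isolated molecules climbs by 14.9 kcal/mol when free energy (298 K and 1 atm, low modes after Grimme) replaces electronic energy. I now stand at a 34.7 kcal/mol barrier, in free energy, above the separate molecules.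

Now the zero. So far I have counted from the isolated molecules. The other candidate is the pair held in one minimum. From the partners' complex the electronic barrier is 8.4 kcal/mol higher than from the isolated molecules. I write down a 28.2 kcal/mol barrier, in electronic energy, above the complex of both partners. The companion figure is a 31.1 kcal/mol barrier, in free energy, above the partners' complex.

Where does the step lead? The step has a reaction energy of 10.4 kcal/mol, in electronic energy, from one end of the path to the other, where the products stay together as an ion pair (the zero here is the complex, not the isolated molecules). The potential approximates ωB97M-V in def2-TZVPD. A shift fitted to DFT on related steps lowered the energy of the saddle point by three tenths of a kcal/mol.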